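`N[CH:5]1N[C:1]1(O)[OH:6].C[CH:4]=[CH2:7]`

Start with the bookkeeping, as you always do. C7-H6 forms and C5-C4 forms; O6-H6 breaks and C5-C1 breaks. Those are the four bonds that the drawing makes you account for, and you can read all of them off `N[CH:5]1N[C:1]1(O)[OH:6].C[CH:4]=[CH2:7]>>C[CH:4]([CH3:7])[CH:5](N)N[C:1](O)=[O:6]`.

Who brings what? The three-membered ring `N[CH:5]1N[C:1]1(O)[OH:6]` holds C5, a nitrogen and C1, and C1 carries two hydroxyl groups, one of them O6 with H6 on it. The alkene `C[CH:4]=[CH2:7]` offers C4, which bears the methyl group, and the methylene end C7. In the product `C[CH:4]([CH3:7])[CH:5](N)N[C:1](=[O:6])O` the small ring is open, C5 is joined to C4, and the former H6 sits on C7. What becomes of the two remaining bonds? C1-O6 rises to a double bond, and C4-C7 drops to a single bond.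

Now trace the reacting atoms round: C5, C4, C7, H6, O6, C1, and back to C5. At the saddle point they form a ring of six atoms.

How high is the climb to that point? You need a convention to say so: what follows is electronic energy at B3LYP-D3(BJ)/def2-SVP in the gas phase wherever nothing else is named, with each barrier counted from the separated molecules. The geometries were found at B3LYP-D3(BJ)/def2-SVP, and there the calculation gives a barrier in electronic energy above the separated molecules at B3LYP-D3(BJ)/def2-SVP in the gas phase that comes to 32.0 kcal/mol.

What happens to the number when the level changes? Take the other two levels in turn. For the first of them, set against B3LYP-D3(BJ)/def2-SVP, M06-2X/def2-TZVP//B3LYP-D3(BJ)/def2-SVP raises the barrier, counted from the separated molecules, by 10.9 kcal/mol, both in electronic energy in the gas phase. The calculation then gives a barrier in electronic energy above the separated molecules at M06-2X/def2-TZVP//B3LYP-D3(BJ)/def2-SVP in the gas phase that comes to 42.8 kcal/mol. And the second? Here, set against B3LYP-D3(BJ)/def2-SVP, ωB97M-V/def2-TZVP//B3LYP-D3(BJ)/def2-SVP raises the barrier, counted from the separated molecules, by 10.5 kcal/mol, both in electronic energy in the gas phase. For this one the calculation gives a barrier in electronic energy above the separated molecules at ωB97M-V/def2-TZVP//B3LYP-D3(BJ)/def2-SVP in the gas phase that comes to 42.5 kcal/mol.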